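What sits on the reacting atoms? In `C[C:8](Cl)=[C:6]=O`, C8 carries a methyl group and a chlorine and is double-bonded to C6, and C6 carries the oxygen. In `O=[C:3]=[CH:4]Br`, C4 carries a hydrogen and a bromine and is double-bonded to C3, and C3 carries the oxygen of that partner. Each partner thus offers one terminal carbon, C8 or C4, and one central carbon, C6 or C3.

As drawn, from left to right, this step is a [2+2] cycloaddition of two ketenes to a cyclobutane-1,3-dione.

What must change to get there? Two new bonds form, and each joins the terminal carbon of one partner to the central carbon of the other: C8-C3 forms and C6-C4 forms. C8-C6 drops to a single bond, and C4-C3 drops to a single bond. The drawn product `C[C@:8]1(Cl)[C:6](=O)[C@H:4](Br)[C:3]1=O` holds a four-membered ring with its two carbonyl groups across from each other. C8 keeps its methyl group and its chlorine there, and C4 keeps its hydrogen and its bromine.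

Which of the two new bonds should form first? The forecaster reasoned that the terminal carbon of a ketene was nucleophilic and its central carbon electrophilic. It argued that the methyl group would make C8 the richer nucleophile of the two terminal carbons. The forecaster thought that bromine would leave C3 the more electrophilic carbonyl carbon. It also thought that bromine would make C4 less nucleophilic. C8-C3 should therefore form first, and C6-C4 should close afterwards.

What shape of path and what height should go with that? The forecaster pictured a path in two stages, with bond formation and then ring closure. It judged that the single transition state would be central overall. The forecaster reasoned that the heavy substitution would raise the cost, and it thought that the halogens would activate the partners.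

To follow the path, the energies need a convention: unless something else is named, an energy here is an electronic energy at B3LYP-D3(BJ)/def2-SVP in the gas phase, and a barrier is counted from the complex of the two partners. The bonds need one too: the bond orders are of Wiberg's kind, in the IAO basis.

Where does the transition state lie? The transition state lies at 24% of the stretch of the path in which the bonds change. The distances to look at in this structure are those of the two new bonds. At 24% of the stretch of the path in which the bonds change the electronic energy at B3LYP-D3(BJ)/def2-SVP in the gas phase is 14.9 kcal/mol above the complex of the two partners, with C8-C3 at 1.84 Å (bond order 0.52), C6-C4 at 2.72 Å (0.08). The blind forecast that the transition state would be central does not hold: judged by how far the bond changes have come, the transition state is early.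

How high is this saddle point? Reaching it takes a barrier in electronic energy above the complex of the two partners at B3LYP-D3(BJ)/def2-SVP in the gas phase that comes to 14.9 kcal/mol. A second level of theory gives a barrier in electronic energy above the complex of the two partners at ωB97M-V/def2-TZVP//B3LYP-D3(BJ)/def2-SVP in the gas phase that comes to 17.5 kcal/mol. The blind forecast of 22.0 kcal/mol for the barrier in electronic energy above the complex of the two partners at B3LYP-D3(BJ)/def2-SVP in the gas phase was 7.1 kcal/mol too high.

Do the two new bonds change together, or one after the other? Each can be followed on its own along the path. C8-C3 reaches half of its change at 21% of the stretch of the path in which the bonds change. C6-C4 reaches half of its change at 54% of that stretch. The sequence: the blind forecast that C8-C3 would change before C6-C4 along the path holds: along the path C6-C4 lags behind C8-C3. On the shape of the path, the forecast that the path would run in two stages does not hold: along the path the bonds change in one stage.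

How do the two new bonds stand toward the close of the stretch, and what is the energy there? At 98% of the stretch of the path in which the bonds change the electronic energy at B3LYP-D3(BJ)/def2-SVP in the gas phase is 14.4 kcal/mol below the complex of the two partners, with C8-C3 at 1.54 Å (bond order 0.90), C6-C4 at 1.67 Å (0.83). The point at 98% of that stretch is not the path's end: its energy stands 15.2 kcal/mol above the minimum at the product end of the path. The calculation gives a -29.6 kcal/mol reaction energy in electronic energy between the minima at the two ends of the path at B3LYP-D3(BJ)/def2-SVP in the gas phase.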